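The cyano member: `C/[CH:1]=[CH:3]/[CH:5]=[CH:8]/C#N.C[C:2]#[C:4]C#N>>C[C@H:1]1[CH:3]=[CH:5][C@@H:8](C#N)[C:2](C)=[C:4]1C#N`

The methoxy member: `CO/[CH:8]=[CH:5]/[CH:3]=[CH:1]/C.C[C:2]#[C:4]C#N>>CO[C@@H:8]1[CH:5]=[CH:3][C@H:1](C)[C:4](C#N)=[C:2]1C`

As drawn, from left to right, either reaction is a Diels-Alder reaction with an alkyne as the dienophile.

Both reactions share one alkyne, with its triple bond between C2 and C4, a methyl group on C2 and a cyano group on C4. They also share the carbon skeleton of the diene: C1-C3 and C5-C8 are its two double bonds, C3-C5 is the single bond that joins them, and a methyl group sits on C1. Two bonds form, between the same labelled atoms in both reactions: C1-C4 and C8-C2. The methyl-bearing end of the diene joins the cyano-bearing alkyne carbon, and C8 joins the methyl-bearing alkyne carbon. No bond breaks outright: C1-C3 drops to a single bond, as does C5-C8, C3-C5 rises to a double bond, and the triple bond C2-C4 becomes a double bond. The one group that is changed stands on C8, an atom that gains a bond: the cyano member carries a cyano group there, attached through its carbon, and the methoxy member a methoxy group, attached through its oxygen. Each product is a six-membered carbon ring with double bonds at C3-C5 and C2-C4; C1 carries a methyl group and a hydrogen, and C8 the changed group and a hydrogen.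

A gap is called only where it is larger than 1.0 kcal/mol; the energies in both media rest on the geometries optimised in the gas phase; both members' barriers are counted from the separated molecules; the kind of energy and the level stay the same throughout: electronic energy, at B3LYP-D3(BJ)/def2-SVP.

In the gas phase, the cyano member has a barrier of 17.5 kcal/mol and the methoxy member one of 15.8 kcal/mol: the two lie 1.7 kcal/mol apart, and the methoxy member has the lower barrier.

In a conductor-like polarizable continuum model of toluene the calculation gives 18.4 kcal/mol for the cyano member and 16.0 kcal/mol for the methoxy member, a gap of 2.4 kcal/mol with the methoxy member as the lower.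

Going from the gas phase to the conductor-like model of toluene, the barrier of the cyano member moves by +0.9 kcal/mol, that of the methoxy member by +0.2 kcal/mol; the gap, the methoxy member's barrier less the cyano member's, goes from -1.7 kcal/mol to -2.4 kcal/mol: a move of 0.7 kcal/mol.

Across 95 counted pairs of 130 reactions in this class, the same change of medium moves a barrier by 0.5 kcal/mol in the median and a pair's gap by 0.2 kcal/mol, sizes without sign; eight of ten gaps move by 0.4 kcal/mol or less; where the gap is called in the gas phase, in 60 pairs, the order holds in the conductor-like model of toluene in 58, turns in none and is too close to call in 2; the count takes in this pair too.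

When a further pair of the class is taken up, what the gap is in the gas phase serves as the estimate in the conductor-like model of toluene, and eight of ten stay within 0.4 kcal/mol of that; a barrier by itself moves by 0.5 kcal/mol in the median, at least twice as far as a gap (0.2 kcal/mol); these numbers are on the change of medium alone, not on how true the continuum model is.

Worked on this pair: a move of 0.7 kcal/mol, beyond the allowance of 0.4 kcal/mol; and the order stands: the lower barrier is the methoxy member's in the gas phase and in the conductor-like model of toluene.

How often such an estimate holds was counted on some computed cases of the class; for further cases it may hold less often.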